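The forecaster could see the drawing and the bonds that change, and that was all: no energy, no length and no bond order from any calculation. The step on the table is `F/[C:4](=[CH:3]\COC[CH:7]=[CH2:8])[CH:9]=[CH2:5]>>F[C:4]1=[CH:9][CH2:5][CH2:8][C@@H:7]2COC[C@H:3]21`. The step drawn here, read from left to right, is an intramolecular Diels-Alder reaction.

Reading the drawing as a bench chemist, one finds a chain of four carbons, C3, C4, C9 and C5, with double bonds at C3-C4 and C9-C5. The fluorine sits on C4. The partner is the vinyl end, C7 and C8, and it hangs on the same molecule: an ether link of three atoms, carbon, oxygen, carbon, joins C3 to C7. Two bonds form, C3-C7 and C5-C8. C3-C7 closes the five-membered ring that holds the oxygen, and C5-C8 closes the six-membered carbon ring. In that ring C4-C9 rises to a double bond, still with the fluorine on C4, while C3-C4 and C9-C5 drop to single bonds. C7-C8 drops to a single bond as well. The saddle point looked at here is the trans one, which means the ring fusion is trans.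

The forecaster reasoned that the alkene was a plain one and that the diene carried only a fluorine. It argued that such a pair would offer no strong pairing of donor and acceptor. The forecaster judged that the short link would make the cyclic geometry harder to reach. It thought that a trans fusion would sit less comfortably on that link than a cis one. The barrier was therefore expected to sit a little above what a relaxed cis approach would need. On the two new bonds, the forecaster reasoned that the short link would pull C3-C7 close. C5-C8 was expected to stay noticeably longer. The forecaster assumed that both bonds would still be far from their final lengths and that the diene would have only partly lost its conjugation. It concluded that the transition state would be central.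

Now the calculation, beginning with the height of the climb. The level is ωB97M-V/def2-TZVP//B3LYP-D3(BJ)/def2-SVP in the gas phase, the energies are given in electronic energy and a barrier is counted from the minimum at the reactant end of the path, unless something else is named. Across the methods tried on these same structures, with the saddle point and the minima on both sides kept as optimised at B3LYP-D3(BJ)/def2-SVP, the barrier in electronic energy above the minimum at the reactant end of the path in the gas phase comes to 18.7 kcal/mol at B3LYP-D3(BJ)/def2-SVP, 23.1 kcal/mol at B3LYP/6-31G(d), 21.9 kcal/mol at M06-2X/6-311+G(d,p), 20.7 kcal/mol at M06-2X/6-31G(d) and 23.5 kcal/mol at ωB97M-V/def2-TZVP. The blind forecast of 24.5 kcal/mol for the barrier in electronic energy above the minimum at the reactant end of the path at ωB97M-V/def2-TZVP//B3LYP-D3(BJ)/def2-SVP in the gas phase proved 1.0 kcal/mol too high, which counts as a hit. The step as a whole comes with a reaction energy of -41.1 kcal/mol between the minima at the two ends of the path, in electronic energy at ωB97M-V/def2-TZVP//B3LYP-D3(BJ)/def2-SVP in the gas phase.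

What does the saddle point look like? It has a single imaginary frequency of 479i cm-1, and the path has a single stage. Of the stretching of the two forming bonds in the imaginary mode, C3-C7 makes up 42%.

The optimised structure has C3-C7 measuring 2.19 Å at the transition state. The forecast of 2.15 Å for C3-C7 proved 0.04 Å too short, which counts as a hit. The second new bond appears as C5-C8 measuring 2.30 Å. The forecast of 2.38 Å for C5-C8 proved 0.08 Å too long, which counts as a hit. For scale, the finished rings have C3-C7 measuring 1.53 Å at the product end of the path and C5-C8 measuring 1.54 Å.

How far has each bond travelled by the top of the climb? By bond order is meant the Wiberg bond order in the IAO basis, by charge the IAO charge, at B3LYP-D3(BJ)/def2-SVP. The saddle point shows C3-C7 with a bond order of 0.34 at the transition state and C5-C8 with a bond order of 0.36. On the diene side stand C3-C4 with a bond order of 1.43, C4-C9 with a bond order of 1.33 and C9-C5 with a bond order of 1.53. The vinyl end carries C7-C8 with a bond order of 1.53. Along the path C5-C8 and C3-C7 change together, and C5-C8 and C3-C7 are about equally far along at the transition state. On average the two forming bonds stand at 35% of their change in bond order at the transition state. The blind forecast that the transition state would be central does not hold: the transition state is early.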